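Let us put the step on the board: `[O-:1][C@@:8]([NH2+:4]CCC)(C1CN(c2c(cc([N+]([O-])=O)cc2)C=1)[C@H](C)c1ccccc1)OCC(F)(F)F.c1cc[c:5](=[O:2])[nH:7]c1>>c1cccc([C@H](N2CC([C@:8]([OH:1])(OCC(F)(F)F)[NH:4]CCC)=Cc3c2ccc([N+](=O)[O-])c3)C)c1.c1c[n:7][c:5](cc1)[OH:2]`. The forecaster thought at once of the charges on N4 and O1: with nothing around to support them, they should be poorly placed on one molecule.

What happens here is a proton relay by way of 2-pyridone that turns a zwitterionic tetrahedral adduct into the neutral one.

Let us read the labels together. C8 carries O1, N4, the trifluoroethoxy group and a carbon of the nitrated fused ring system. N4 holds the positive charge and bears the propyl group, H4 and one further hydrogen, while O1 holds the negative charge. In the pyridone, N7 bears H7, and C5 bears O2 as its carbonyl oxygen. Four bonds are drawn as changing: N7-H7 breaks, O1-H7 forms, N4-H4 breaks and H4-O2 forms.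

Now back to what the forecaster made of these structures. The forecaster judged that the trifluoroethoxy group and the nitrated ring would stabilise the alkoxide a little, but it reasoned that O1 should remain a very strong base. Neutralising the charge pair should be strongly downhill even after paying for what the forecaster mistook for the less favourable tautomer of the pyridone; in the gas phase the free hydroxy form is in fact slightly the more stable. The forecaster pictured a cyclic array well suited to the transfer, and it reasoned that only light atoms would move much. The forecaster inferred a figure for the barrier from these points.

The forecaster then turned to the two protons. The forecaster argued that the driving force lay at O1. It reasoned that O1 was far more basic than the pyridone carbonyl oxygen on its own, and that the hydrogen on N7 was fairly acidic. N7-H7 should therefore be clearly stretched at the saddle point, with H7 moved further than H4. H4 should move less, because O2 would become a good acceptor only once the ring had gained anionic character through loss of H7. The forecaster pictured H4 closer to N4 than to O2.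

The neural network potential OrbMol v2 yielded both geometries and energies. For the energies, numbers mean gas-phase free energy (low modes treated after Grimme, 298 K, 1 atm), counted from the minimum on the reactant side, unless noted; in that minimum the molecules form a single complex.

How high is the climb? It comes out as a barrier of 2.1 kcal/mol. The blind forecast of 2.5 kcal/mol for the barrier was 0.4 kcal/mol too high. The step as a whole carries a -2.5 kcal/mol reaction energy, between the path's two minima, where the products remain together as one complex. The path was traced from one initial conformer.

Now the geometry, one picture at a time. The reactant has N4-H4 at 1.05 Å at the reactant end of the path and an N7-H7 distance of 1.05 Å at the reactant end. The product has an O1-H7 separation of 0.99 Å in the path's last minimum and an H4-O2 distance of 1.00 Å in the path's last minimum.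

What about the saddle point between these two pictures? The bond orders are Wiberg values, from GFN2-xTB. For H7, the transition state shows an N7-H7 bond order of 0.38 at the saddle and an O1-H7 bond order of 0.49. For H4, the same structure shows an N4-H4 bond order of 0.67 and an H4-O2 bond order of 0.21. The two carbon-oxygen bonds at C8 and at C5 come in with a C8-O1 bond order of 1.11 and an O2-C5 bond order of 1.39.

That leaves the distances in this one structure. Around H7 we find O1-H7 at 1.16 Å at the transition state and an N7-H7 distance of 1.34 Å in the transition structure. The guess of 1.30 Å for N7-H7 turned out 0.04 Å too short. Around H4 we find N4-H4 measuring 1.11 Å in the transition structure and an H4-O2 distance of 1.46 Å at the transition state. The forecast of 1.45 Å for H4-O2 came out 0.01 Å too short. The potential aims to copy ωB97M-V with def2-TZVPD. One shift fitted to DFT on steps of this kind lowered the energy of the saddle point by three tenths of a kcal/mol.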